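What sits on the reacting atoms? In `C[N-:5][N+:9]#[C:7]C(F)(F)F` the three reacting atoms form the chain C7, N9, N5. C7 carries a trifluoromethyl group and N5 carries a methyl group, while N9 has no substituent. In `CS[C:1]#[C:6]C` the two reacting atoms are C1 and C6, joined by a triple bond. C1 carries a sulfur atom that bears a methyl group, and C6 carries a methyl group directly. The step as drawn is `C[N-:5][N+:9]#[C:7]C(F)(F)F.CS[C:1]#[C:6]C>>CS[c:1]1[c:7](C(F)(F)F)[n:9][n:5](C)[c:6]1C`. As drawn, from left to right, this step is a 1,3-dipolar cycloaddition of a nitrile imine to an alkyne.

Where do the formal charges stand as drawn? N5 bears the negative charge and N9 the positive charge, and N9 is joined to C7 by a triple bond. The alkyne has no formal charge on any atom.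

Which atoms of the two molecules become bonded? The labels pair C7 with C1 and N5 with C6. The carbon end of the chain, with its trifluoromethyl group, joins the alkyne carbon that bears sulfur. The nitrogen end, with its methyl group, joins the alkyne carbon that bears the methyl group. Two bonds form: C7-C1 and N5-C6.

What becomes of the multiple bonds? Written with localised bonds, the product has a double bond at each of these two places: C7-N9 drops to a double bond, and C1-C6 drops to a double bond.

What is new in the product `CS[c:1]1[c:7](C(F)(F)F)[n:9][n:5](C)[c:6]1C`? It has a ring of five atoms, C1, C7, N9, N5 and C6, and no formal charges. Sulfur now stands on a ring carbon next to the carbon with the trifluoromethyl group, and N9 remains free of substituents.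

Counted from the separated molecules; in this class two molecules meet at the saddle point; all at B3LYP-D3(BJ)/def2-SVP in the gas phase, the geometries and harmonic frequencies too. Zero-point energy is what a molecule's vibrations keep at absolute zero; a barrier takes in its change from starting point to saddle point. 4.6 kcal/mol in electronic energy, 5.4 kcal/mol with zero-point energy: a correction of +0.8 kcal/mol. Four in five of 108 counted reactions of the class show a correction from +0.5 kcal/mol to +1.1 kcal/mol, median +0.8 kcal/mol. What to try on a further reaction of the class: add 0.8 kcal/mol, allow a margin of 0.3 kcal/mol; at least four cases in five stayed inside that. Here: 4.6 kcal/mol plus 0.8 kcal/mol makes 5.4 kcal/mol, against 5.4 kcal/mol computed: 0.0 kcal/mol apart, inside the margin.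

How often such an estimate holds was counted on some computed cases of the class; for further cases it may hold less often.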